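`C/[CH:6]=[CH:7]/[CH:3]=[CH2:2].C/[CH:5]=[CH:9]/C=O>>C[C@@H:6]1[CH:7]=[CH:3][CH2:2][C@H:5](C)[C@H:9]1C=O`

`[CH2:2]=[CH:3][CH:7]=[CH2:6].C/[CH:5]=[CH:9]/C=O>>C[C@@H:5]1[CH2:2][CH:3]=[CH:7][CH2:6][C@H:9]1C=O`

Taken from left to right as drawn, the one reaction is a Diels-Alder reaction and so is the other.

One change separates the two drawings: the methyl member has a methyl group on C6 of its diene, where the hydrogen member has a hydrogen. Left-hand side, each reaction: two molecules, an open-chain diene with the carbons C2, C3, C7 and C6 in a row, and an aldehyde whose double bond C5-C9 carries a methyl group on C5 and the formyl group on C9. Right-hand side, each reaction: one molecule, a six-membered carbon ring running C2, C3, C7, C6, C9, C5 and back to C2. For both members, C2-C5 forms and C6-C9 forms, and these two new bonds close the ring. C2-C3 drops to a single bond, C7-C6 drops to a single bond, and C5-C9 drops to a single bond. C3-C7 rises to a double bond. Now where the group sits. C6 is itself an atom whose bonds change. On the left-hand side the methyl group stands on the end carbon of the diene, double-bonded to C7. On the right-hand side it stands on a ring carbon, singly bonded to C7 and C9. In the hydrogen member C6 carries a hydrogen in that place on both sides.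

At neither level is a structure relaxed again: reactants and products stand as optimised at B3LYP-D3(BJ)/def2-SVP; lower means further towards the negative; at 1.0 kcal/mol or less apart, two reaction energies are too close to call; for both members the reaction energy is taken between the separate, relaxed molecules of the two sides, right-hand side less left-hand side; the reaction energies compared are electronic ones, for the gas phase.

At M06-2X/def2-TZVP, -38.5 kcal/mol is computed as the reaction energy of the methyl member, -40.5 kcal/mol as that of the hydrogen member: the hydrogen member is lower in reaction energy by 2.0 kcal/mol.

The reaction energies at ωB97M-V/def2-TZVP are -40.7 kcal/mol (the methyl member) and -42.2 kcal/mol (the hydrogen member): the hydrogen member is lower in reaction energy by 1.5 kcal/mol.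

The hydrogen member's reaction energy less the methyl member's equals the energy of an exchange on paper, in which the hydrogen member's reaction runs forwards and the methyl member's backwards.

As the level changes, the methyl member's reaction energy shifts by -2.2 kcal/mol, the hydrogen member's by -1.7 kcal/mol; the difference was -2.0 kcal/mol and becomes -1.5 kcal/mol: a change of 0.5 kcal/mol.

Within the class (3,579 counted pairs from 3,823 reactions), by size, reaction energies shift by 2.6 kcal/mol in the median and differences change by 0.2 kcal/mol; eight in ten differences change by no more than 0.4 kcal/mol; a lower member is named at M06-2X/def2-TZVP in 2,149 pairs; at ωB97M-V/def2-TZVP that member stays lower in 2,058, gives way in none, and the call is too close in 91; that count includes this pair.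

In the case of one more pair from this class, the difference at M06-2X/def2-TZVP is kept as the estimate at ωB97M-V/def2-TZVP, with 0.4 kcal/mol either way covering eight cases out of ten; of the 2,149 ranked pairs the ranking survives in 2,058; the 0.2 kcal/mol of a difference compares with 2.6 kcal/mol for a reaction energy on its own: at least double; agreement between the two settings is counted; the accuracy of either level is a separate matter.

Carried over unchanged, this pair's difference would be off by 0.5 kcal/mol, outside the 0.4 kcal/mol allowed; and the hydrogen member keeps the lower reaction energy from M06-2X/def2-TZVP to ωB97M-V/def2-TZVP.

How often such an estimate holds was counted on some computed cases of the class; for further cases it may hold less often.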